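`CC[C@@:3]12O[C@@H:1]([CH:2]=[CH:9]1)[C:5](C(F)(F)F)=[C:7]2C(F)(F)F>>CC[c:3]1o[cH:1][cH:2][cH:9]1.FC(F)(F)[C:5]#[C:7]C(F)(F)F`

`Fc1cccc([C@:3]23O[C@H:1]([CH:2]=[CH:9]2)[C:5](C(F)(F)F)=[C:7]3C(F)(F)F)c1>>Fc1cccc(-[c:3]2o[cH:1][cH:2][cH:9]2)c1.FC(F)(F)[C:5]#[C:7]C(F)(F)F`

One class holds both reactions shown: taken from left to right as drawn, either one is a retro-Diels-Alder loss of an alkyne from a 7-oxanorbornadiene to a furan.

The ethyl member and the 3-fluorophenyl member differ in one group, the substituent on C3: an ethyl group in the ethyl member, a 3-fluorophenyl group in the 3-fluorophenyl member. The left-hand side of each reaction is one bicyclic molecule, in which an oxygen atom bridges C1 and C3 and a trifluoromethyl group stands on each of C5 and C7. The right-hand side is two molecules, a furan and an alkyne. The furan holds the oxygen atom with C1, C2, C9 and C3; the alkyne holds C5 and C7 with their trifluoromethyl groups. In both reactions, C3-C7 and C1-C5 break. C3-C9 and C2-C1 are double bonds in the furan, and C5-C7, drawn double on the left-hand side, is the triple bond of the alkyne. C9-C2, also drawn double on the left-hand side, is a single bond in the furan. On the left-hand side, the changed group is attached directly to C3, an atom that loses its bond to C7. On the right-hand side, it stands on the same atom, now the furan carbon next to the ring oxygen.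

A reaction energy is, for both members, the difference between the separate, relaxed molecules of the two sides, left-hand side subtracted from right-hand side; which member has the lower, that is the more negative, reaction energy is said only for differences above 1.0 kcal/mol; structures are not part of the comparison: reactants and products are those of B3LYP-D3(BJ)/def2-SVP, and so are the harmonic frequencies; the reaction energies compared come from the single level B3LYP-D3(BJ)/def2-SVP, for the gas phase; each free energy is that of ideal gases at 1 atm and 298.15 K; two product molecules have more free motion than the one reactant had, and only the free energy counts that gain of entropy.

The ethyl member has a reaction energy of 25.5 kcal/mol in electronic energy, the 3-fluorophenyl member one of 19.9 kcal/mol; the 3-fluorophenyl member's reaction energy is the lower of the two, by 5.6 kcal/mol.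

In free energy the reaction energy of the ethyl member is 8.0 kcal/mol and that of the 3-fluorophenyl member 2.9 kcal/mol: the 3-fluorophenyl member is lower in reaction energy by 5.1 kcal/mol.

The difference, the 3-fluorophenyl member's reaction energy less the ethyl member's, is itself a reaction energy: that of a formal exchange, the 3-fluorophenyl member's reaction run forwards and the ethyl member's run backwards.

On going from electronic energy to free energy the reaction energy of the ethyl member shifts by -17.5 kcal/mol, the one of the 3-fluorophenyl member by -17.0 kcal/mol; with its sign, the difference is -5.6 kcal/mol before and -5.1 kcal/mol after the change, 0.5 kcal/mol apart.

Within the class (202 counted pairs from 157 reactions), by size, reaction energies shift by 15.3 kcal/mol in the median and differences change by 0.3 kcal/mol; eight in ten differences change by no more than 1.3 kcal/mol; of 108 pairs with a lower member in electronic energy, that member is still the lower in free energy in 94, the other one in none, and the call is too close in 14; that count includes this pair.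

Given a further pair from this class, the difference in electronic energy is kept as the estimate in free energy, with 1.3 kcal/mol either way covering eight cases out of ten; the ranking is kept in 94 of 108 ranked pairs; for a single reaction energy the median shift is 15.3 kcal/mol, two times the difference's 0.3 kcal/mol or more; the counts compare one setting with the other and give no verdict on the harmonic treatment.

The rule, applied to this pair, misses by 0.5 kcal/mol, within the 1.3 kcal/mol allowed; and the 3-fluorophenyl member keeps the lower reaction energy from electronic energy to free energy.

How often such an estimate holds was counted on some computed cases of the class; for further cases it may hold less often.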